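The bonds to be made and broken stand in the labelled reaction `CC(C)CC(C)(C)[C:9]#[CH:4].Cl[B:7](Cl)[Cl:3]>>CC(C)CC(C)(C)/[C:9](=[CH:4]/[Cl:3])[B:7](Cl)Cl`: C9-B7 and C4-Cl3 form, and B7-Cl3 breaks. The step drawn here, read from left to right, is a haloboration of an alkyne, boron and the halogen adding to one side over four centres. The four centres of this addition are C9, C4, B7 and Cl3. On the left-hand side stands a terminal alkyne, `[CH:4]#[C:9]C(C)(C)CC(C)C`, with C4 as its end carbon and C9 as its inner carbon, the two joined by a triple bond. C4 carries one hydrogen. C9 carries a carbon that bears two methyl groups and an isobutyl chain. The partner of the alkyne is boron trichloride, `Cl[B:7](Cl)[Cl:3]`, in which B7 carries three chlorine atoms, one of them Cl3. On the right-hand side stands one molecule, the alkenylborane `CC(C)CC(C)(C)/[C:9](=[CH:4]/[Cl:3])[B:7](Cl)Cl`. Cl3 passes from B7 to C4, which then carries Cl3 and its hydrogen. C9 now carries B7 as well as the carbon with the two methyl groups, and B7 is bonded to C9 and two chlorine atoms. C9-C4, a triple bond in the alkyne, is a double bond in the product. Across this double bond, as drawn, B7 and Cl3 stand cis to each other, and the carbon with the two methyl groups stands trans to Cl3. The geometries come from B3LYP-D3(BJ)/def2-SVP and stay the same at both levels; each reaction energy is taken between the separate, relaxed molecules of the two sides; all energies are electronic energies in the gas phase. This step's reaction energy is -18.5 kcal/mol at B3LYP-D3(BJ)/def2-SVP and -14.4 kcal/mol at ωB97M-V/def2-TZVP, a shift of +4.1 kcal/mol. For this class (87 counted steps), the median shift is +4.0 kcal/mol, with eight of ten between +3.0 kcal/mol and +4.4 kcal/mol; this step is among those counted and lies inside that span. With a further step of this class in hand, the estimate of the reaction energy at ωB97M-V/def2-TZVP is the value at B3LYP-D3(BJ)/def2-SVP plus 4.0 kcal/mol, allowing 1.0 kcal/mol, that span's farthest reach from its median; the margin is on the shift between the two levels alone, not on how accurate either level is. This step by the rule: -18.5 kcal/mol plus 4.0 kcal/mol comes to -14.5 kcal/mol, where ωB97M-V/def2-TZVP gives -14.4 kcal/mol; the two values lie 0.1 kcal/mol apart, inside the margin; without the median shift the two values lie 4.1 kcal/mol apart.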